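Start at the reactant end of the path, with every bond as drawn, and take nothing on trust: `Fc1ccccc1[C:8]#[N+:1][CH-:6]/[CH:5]=[CH:10]\[CH3:7]>>Fc1ccccc1/[CH:8]=[N:1]/[CH:6]=[CH:5]\[CH:10]=[CH2:7]`. As drawn, from left to right, this step is a [1,6] shift of hydrogen from a methyl group, cis to the dipole on the far carbon of the vinyl group, to the nitrile carbon of a C-vinyl nitrile ylide, giving a 2-azatriene.

Read the left side atom by atom. C8 is the nitrile carbon; it carries the fluorophenyl ring and is triple-bonded to N1. N1 bears the formal positive charge, and its other neighbour, C6, bears the formal negative charge. From C6 the chain runs on to C5, which is double-bonded to C10, and C10 carries the methyl carbon C7. H7 is one of the three hydrogens on C7. Count the atoms: C7, C10, C5, C6, N1 and C8 make a chain of six.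

Now the right side. The former H7 stands on C8, and C8 is double-bonded to N1. The chain from C6 to C7 has two double bonds, one between C6 and C5 and one between C10 and C7. So the drawing asks for this much: H7-C8 forms, H7-C7 breaks, C5-C6 rises to a double bond, C7-C10 rises to a double bond, and C10-C5 drops to a single bond.

Terms come next. Unless something else is named, an energy here is an electronic energy at B3LYP-D3(BJ)/def2-SVP in the gas phase and a barrier is counted from the minimum at the reactant end of the path. The bond orders are of Wiberg's kind, in the IAO basis. Along the path the bonds change in one stage.

Look at H7 in the calculation: how far is it from C8, and what bond order does H7-C7 have? 5% of the way along the stretch of the path in which the bonds change, the electronic energy at B3LYP-D3(BJ)/def2-SVP in the gas phase lies 3.8 kcal/mol above the minimum at the reactant end of the path; H7-C8 measures 2.09 Å (bond order 0.05), H7-C7 measures 1.11 Å (0.90).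

Between C7 and C8, where does the transition state lie? The transition state comes at 60% of the stretch of the path in which the bonds change.

Does that percentage say how far H7-C7 and H7-C8 have changed there? Judged by how far the bond changes have come at the transition state, 41% on average (under 40% early, over 60% late), the transition state is central; the per cent of the stretch says where it lies on the way, which is another measure.

How high is the barrier that H7 crosses on its way to C8? The calculation gives a barrier of 9.6 kcal/mol at B3LYP-D3(BJ)/def2-SVP in the gas phase, in electronic energy, above the minimum at the reactant end of the path. Beside it stands a barrier of 12.5 kcal/mol at ωB97M-V/def2-TZVP//B3LYP-D3(BJ)/def2-SVP in the gas phase, in electronic energy, above the minimum at the reactant end of the path.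

Past that barrier, what remains of H7-C7, and what has become of H7-C8? 97% of the way along the stretch of the path in which the bonds change, the electronic energy at B3LYP-D3(BJ)/def2-SVP in the gas phase lies 7.5 kcal/mol below the minimum at the reactant end of the path; H7-C8 measures 1.10 Å (bond order 0.86), H7-C7 measures 1.96 Å (0.05).

Note that the point at 97% of that stretch is not the path's end: its energy stands 12.2 kcal/mol above the minimum at the product end of the path. In the calculation the step has a reaction energy of -19.7 kcal/mol at B3LYP-D3(BJ)/def2-SVP in the gas phase, in electronic energy, between the minima at the two ends of the path.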